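A: When `[H]/N=C\C(N)C/C(C)=N/[H]` turns into `[H]/N=C\C(CC(C)N)=N/[H]`, two hydrogens change places across a ring of six atoms; how evenly are the two transfers shared at the saddle point?

B: Show me the atoms before anything else.

A: The labelled step is `[H]/N=C\[CH:3](C/[C:4](C)=[N:8]/[H])[NH2:9]>>[H]/N=C\[C:3](C[CH:4](C)[NH2:8])=[N:9]/[H]`. C3 carries H3, the amino nitrogen N9, a methylene group and an imine carbon. C4 is an imine carbon with a methyl group, doubly bonded to N8, and it hangs on that same methylene group.

B: So what has to change?

A: C3-H3 breaks and C4-H3 forms. N9-H9 breaks and N8-H9 forms. In the drawn structures C3-N9 rises to a double bond and C4-N8 drops to a single bond. The amine and the imine swap ends.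

B: And the ring is H3, C3, N9, H9, N8, C4. Where do the two hydrogens sit at the saddle point?

A: The calculation gives C4-H3 at 1.34 Å and N8-H9 at 1.86 Å and C3-H3 at 1.66 Å and N9-H9 at 1.05 Å at the transition state.

B: Distances to carbon and to nitrogen are awkward to set against each other. Is there a common scale?

A: Bond orders, with one convention: by bond order is meant the Wiberg bond order in the IAO basis, by charge the IAO charge, at B3LYP-D3(BJ)/def2-SVP on the data set's geometries. For the hydrogen between the carbons, C3-H3 stands at 69% of its change in bond order at the transition state, and C4-H3 stands at 58% of its change in bond order.

B: And the hydrogen between the nitrogens?

A: There N9-H9 stands at 14% of its change in bond order, and N8-H9 stands at 12% of its change in bond order.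

B: How do the two transfers stand against each other, then?

A: On the two breaking bonds, C3-H3 is further along than N9-H9 at the transition state. On the two forming bonds, at the transition state, N8-H9 is less advanced than C4-H3. As one figure, the calculation gives a synchronicity of 0.55 at the transition state.

B: H3 sits between two carbons. Does it carry charge there?

A: The calculation finds H3 with a charge of 0.04 e at the transition state, beside H9 with a charge of 0.27 e.

B: What of the two carbon-nitrogen bonds?

A: The calculation gives a C3-N9 bond order of 1.32 and a C4-N8 bond order of 1.41.

B: Which side does the saddle point look like?

A: By the calculation, on average the four forming and breaking bonds stand at 38% of their change in bond order, and the saddle point is early.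

B: Now the energies. What do they refer to?

A: The convention is this: unless something else is named, an energy here is an electronic energy at B3LYP-D3/TZVP in the gas phase, and a barrier is counted from the reactant as the data set optimised it on its own. The energies are the RGD1 data set's own, at B3LYP-D3/TZVP; the set assigned the saddle point to this reaction with a trained classifier and reports no path followed from it at a DFT level; bond orders and charges are ours, at B3LYP-D3(BJ)/def2-SVP on the data set's geometries.

B: How high is the barrier?

A: The calculation gives a barrier of 59.7 kcal/mol in electronic energy at B3LYP-D3/TZVP in the gas phase (above the reactant as the data set optimised it on its own).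

B: Both sides hold one amine and two imines. How do they compare in energy?

A: The calculation gives a reaction energy of -0.6 kcal/mol in electronic energy at B3LYP-D3/TZVP in the gas phase (between the molecules of the two sides, each as the data set optimised it on its own).

B: And the way back?

A: For that the calculation gives a reverse barrier of 60.3 kcal/mol in electronic energy at B3LYP-D3/TZVP in the gas phase (above the product as the data set optimised it on its own).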